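Which ring of atoms carries the bond changes in `[H]/N=[CH:9]\[C:3](C)(C)[C:6](O)=[O:5]>>[H]/N=[CH:9]\[O:5][C:6](O)=[C:3](C)C`? At the saddle point it is a ring of four atoms: C9, C3, C6 and O5. What changes in this step is this: a carbon-oxygen bond forms, a carbon-carbon bond breaks, a carbon-carbon single bond becomes a double bond and a carbon-oxygen double bond becomes a single bond; the class of this step holds steps that start from one molecule, taken from two public data sets and computed anew, that share one pattern of such changes with it. In the steps of one class the same bonds change and the same ones share an atom; the members have at most 10 non-hydrogen atoms.

What is the starting molecule? It is an open-chain carboxylic acid in which one carbon, C3, joins the acid group to an imine. C3 carries two methyl groups and has no hydrogen as drawn. Its other two bonds run to C6, the carbon of the acid group, and to C9, the carbon of the imine. C6 bears a hydroxyl group and the double-bonded oxygen O5. C9 bears one hydrogen and a double bond to a nitrogen, which carries a hydrogen of its own.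

Which bonds change, and between which atoms? The imine carbon C9 changes partner: C3-C9 breaks and C9-O5 forms. In the acid group, C6-O5 drops to a single bond, and C3-C6 rises to a double bond.

What is new in the product? O5 now bridges C6 and C9, so the imine carbon is bound to oxygen. C6 carries two oxygens on its new double bond to C3, and at the other end of that double bond C3 bears the two methyl groups.

In this class one molecule passes through the saddle point; level, geometries and harmonic frequencies: B3LYP-D3(BJ)/def2-SVP; an ideal gas, 298.15 K, 1 atm; barriers count from the minimum at the reactant end of the path. The Gibbs free energy of activation is the electronic barrier plus the changes in zero-point energy and thermal enthalpy, plus the entropy term, which is minus the temperature times the change in entropy. This step has an electronic barrier of 70.4 kcal/mol; in free energy it stands at 67.2 kcal/mol: a correction of -3.2 kcal/mol. By itself the entropy term is -0.1 kcal/mol: on one molecule's way to the saddle point, translation and nearly all rotation stay as they were. Over 244 counted steps of the class: a median correction of -1.8 kcal/mol, -3.2 kcal/mol to -0.4 kcal/mol for four in five; this step's correction lies at the lower end of that range. With only the electronic barrier of a further step in hand: take off 1.8 kcal/mol, keep 1.4 kcal/mol as margin; at least four of five counted steps lay inside. Checked on this step itself: 68.6 kcal/mol from the rule, 67.2 kcal/mol from the calculation, a distance of 1.4 kcal/mol, inside the margin.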